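What does a chemist think first on seeing `C[C@H]1C[CH2:9][O:8]1` turn into `C[C@H]1C[C-:9]=[O+:8]1` and `[H][H]`? The forecaster reasoned that both hydrogens on C9 would leave the same carbon as one molecule. It reasoned that C9 would remain as a divalent carbon fed by a lone pair on the neighbouring O8. The forecaster thought that nothing outside the reacting carbon should take a direct part.

How high would such a step be? The forecaster argued that two carbon-hydrogen bonds should be paid for while only one bond between hydrogens would be won. It reasoned that the divalent carbon should be costly, and that the oxygen lone pair would ease the cost somewhat. The barrier was expected to lie a bit above the energy of the products.

What should the saddle point look like? The forecaster pictured an unsymmetrical arrangement, as it thought these eliminations usually would be. H9a was expected to have largely left C9, with that bond stretched past its normal length. The new bond between H9a and H9b was expected to be close to its final length. The forecaster concluded that a climb of this kind should put the transition state late, and that it would look like the products.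

Now the structures as drawn. The oxygen ring has four members, and the methyl group stands on the ring carbon on the other side of O8. C9-H9a breaks, C9-H9b breaks, and H9a-H9b forms. What has to be known to begin with is where the hydrogens start. The optimised reactant has C9-H9a measuring 1.10 Å at the reactant end of the path and C9-H9b measuring 1.11 Å.

How close have the two hydrogens come at the top of the path? The computed saddle point shows H9a-H9b measuring 1.00 Å at the transition state, to be set beside H9a-H9b measuring 0.76 Å at the product end of the path. On this distance, the blind forecast of 1.05 Å for H9a-H9b at the transition state is 0.05 Å longer than the calculated value and counts as a hit.

How long is the bond from C9 to the departing H9a? In the same structure one finds C9-H9a measuring 1.87 Å. The forecast of 1.55 Å for C9-H9a is 0.32 Å shorter than the calculated value. The other hydrogen needs its own number, and C9-H9a at the transition state, 1.87 Å, is longer than C9-H9b, 1.24 Å.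

Lengths alone leave open how much bonding remains. A convention is needed here: bond orders are Wiberg bond orders in the IAO basis and charges are IAO charges. In these terms the calculation finds C9-H9a with a bond order of 0.51 at the transition state and C9-H9b with a bond order of 0.60, next to H9a-H9b with a bond order of 0.34. The ring bond to oxygen appears as C9-O8 with a bond order of 1.23. Do the hydrogens carry different charges? H9a goes from a charge of 0.12 e on H9a at the reactant end of the path to a charge of -0.12 e on H9a at the transition state. H9b goes from a charge of 0.12 e on H9b at the reactant end of the path to a charge of 0.15 e on H9b at the transition state.

What does the climb cost? One more convention: unless something else is named, an energy here is an electronic energy at B3LYP-D3(BJ)/def2-SVP in the gas phase, and a barrier is counted from the minimum at the reactant end of the path. The step ends at a 74.7 kcal/mol reaction energy in electronic energy between the minima at the two ends of the path at B3LYP-D3(BJ)/def2-SVP in the gas phase. The saddle point stands at a barrier in electronic energy above the minimum at the reactant end of the path at B3LYP-D3(BJ)/def2-SVP in the gas phase that comes to 86.6 kcal/mol. As to that height, the blind forecast of 82.0 kcal/mol for the barrier in electronic energy above the minimum at the reactant end of the path at B3LYP-D3(BJ)/def2-SVP in the gas phase lies 4.6 kcal/mol under the calculated value.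

Where on the way from reactant to products does the saddle point lie? Counted in bond order, the three forming and breaking bonds have made 40% of their change in bond order on average at the transition state. Regarding its place on the path, the blind forecast that the transition state would be late does not hold: the transition state is early.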